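In `C[N+:2](=[CH2:3])[CH2-:6].C[CH:5]=[CH2:9]>>C[N:2]1[CH2:3][CH2:9][C@H:5](C)[CH2:6]1` two bonds have to be made, C3-C9 and C6-C5, and C9-C5 and N2-C3 each drop to a single bond. The product `C[C@H]1CCN(C)C1` is a five-membered ring with nitrogen in it. The second reaction, `C/[N+:2]([CH2-:6])=[CH:3]/[C:7](C)=O.C[CH:5]=[CH2:9]>>C[N:2]1[CH2:6][C@@H:5](C)[CH2:9][C@@H:3]1[C:7](C)=O`, makes the same two bonds and differs in one group: one hydrogen on C3 gives way to an acetyl group, attached through C7. C3 is itself one end of the new bond C3-C9, and the acetyl group therefore stands directly on a reacting atom. C6, the carbon of the other new bond, lies across N2 from C3.

What does this one group do to the barrier? Does the bond on the substituted carbon respond, the bond at the unsubstituted end, or both? And where does each step end?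

For the energies, unless something else is named, barriers are counted from the separated molecules and given in electronic energy, in the gas phase, at ωB97M-V/def2-TZVP//B3LYP-D3(BJ)/def2-SVP. In the calculation, from the hydrogen member to the acetyl member the barrier in electronic energy above the separated molecules at ωB97M-V/def2-TZVP//B3LYP-D3(BJ)/def2-SVP in the gas phase goes up by 6.4 kcal/mol, from 1.0 kcal/mol to 7.4 kcal/mol. From the method used for the geometries comes a second comparison, in which the barrier in electronic energy above the separated molecules at B3LYP-D3(BJ)/def2-SVP in the gas phase for the acetyl member, 3.5 kcal/mol, is higher than that for the hydrogen member, -2.1 kcal/mol.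

What do the two transition states look like, bond by bond? Both are endo in the calculation, and in the acetyl member the transition state has the carbonyl group turned s-cis to the reacting N2-C3 double bond beside it. For the progress of each bond, bond orders are Wiberg bond orders in the IAO basis, at B3LYP-D3(BJ)/def2-SVP. The bond to ask about next is C3-C9, on the carbon that carries the change. Here the two members are about the same in the C3-C9 distance and the share of its change in bond order that C3-C9 has made, all at the transition state.

Then comes C6-C5, across N2 from the acetyl group. In the optimised structures, C6-C5 at the transition state of the acetyl member, 2.21 Å, is shorter than that bond at the transition state of the hydrogen member, 2.47 Å. As for its bond order, the share of its change in bond order that C6-C5 has made at the transition state of the hydrogen member, 23%, is smaller than that at the transition state of the acetyl member, 36%.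

Each member can also be read on its own. Within the hydrogen member, C3-C9 at the transition state of the hydrogen member, 2.50 Å, and C6-C5, 2.47 Å, are about the same, and at the transition state of the hydrogen member, C6-C5 and C3-C9 are about equally far along. Within the acetyl member, C3-C9 at the transition state of the acetyl member, 2.50 Å, is longer than C6-C5, 2.21 Å. On the position along the path, the transition state is early in both members.

Each step ends in its ring, `C[C@H]1CCN(C)C1` for the hydrogen member and `CC(=O)[C@H]1C[C@H](C)CN1C` for the acetyl member, and the reaction energy in electronic energy between the separate, relaxed molecules of the two sides at ωB97M-V/def2-TZVP//B3LYP-D3(BJ)/def2-SVP in the gas phase for the hydrogen member, -73.4 kcal/mol, is lower than that for the acetyl member, -56.8 kcal/mol.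

How does the barrier go with the C6-C5 distance at the transition state in this pair?

In this pair the lower barrier in electronic energy above the separated molecules at ωB97M-V/def2-TZVP//B3LYP-D3(BJ)/def2-SVP in the gas phase goes with the longer C6-C5 distance at the transition state.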